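`C=[C:5](/[CH:4]=[CH:7]\N)[CH:3](O)[OH:8]>>O[CH:3]=[O:8].C=[C:5]=[CH:4][CH2:7]N`

As drawn, the reactant is a branched chain: a terminal methylene carbon is double-bonded to a central carbon that carries a carbon with two hydroxyl groups on one side and a vinyl unit ending in an amino group on the other. In the step C7-H8 forms, while O8-H8 and C3-C5 break, and formic acid and an amino allene are released. Regarding the formic acid and the allene, the product end of the path is one complex in which the product molecules lie side by side.

Reactant end of the path, transition state, product end: in that order, the named atoms' IAO charges, at B3LYP-D3(BJ)/def2-SVP, in e: H8 0.34, 0.23, 0.10; O8 -0.54, -0.50, -0.45; C3 0.28, 0.32, 0.42; C5 0.01, -0.06, 0.02; C4 -0.27, -0.10, -0.18; C7 -0.01, -0.12, -0.12.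

C7 is the vinyl carbon that bears the amino group, and H8 is the hydroxyl hydrogen that it receives from O8; among the named atoms C7 and H8 have become more negative on the way to the transition state, by 0.11 e and 0.11 e, more than any other. C4 is the vinyl carbon between C7 and the central carbon C5, and among the named atoms C4 has become more positive by 0.17 e on the way to the transition state, more than any other.

The Wiberg bond orders (IAO basis, at B3LYP-D3(BJ)/def2-SVP) of the bonds that change, again at the reactant end of the path, the transition state and the product end: C7-H8 0.00, 0.50, 0.92; O8-H8 0.85, 0.33, 0.00; C3-C5 0.97, 0.44, 0.00; C3-O8 0.97, 1.39, 1.79; C5-C4 1.10, 1.41, 1.87; C4-C7 1.69, 1.27, 1.00.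

The reacting atoms H8, O8, C3, C5, C4 and C7 form a ring of six atoms at the transition state. The transition state has a single imaginary frequency of 1192i cm-1; of the stretching of the three forming and breaking bonds in that mode O8-H8 makes up the largest share, 55%.

The Wiberg orders of an atom's own changing bonds, summed at the reactant end of the path, then at the transition state, then at the product end: C7 (C7-H8 and C4-C7): 1.69, 1.77, 1.92, with a value at the transition state that is neither its lowest nor its highest by as much as 0.10; H8 (C7-H8 and O8-H8): 0.85, 0.83, 0.92, with less than 0.10 between the three; C4 (C5-C4 and C4-C7): 2.79, 2.68, 2.87, with its lowest value at the transition state.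

For this cleavage of the chain at C3-C5 the calculation gives a 58.6 kcal/mol barrier in electronic energy above the minimum at the reactant end of the path at ωB97M-V/def2-TZVP//B3LYP-D3(BJ)/def2-SVP in the gas phase.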